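Look at the labelled drawing, `O=c1o[cH:8][cH:4][cH:1][cH:9]1.CC(=O)N(C)[C:5](C)=[CH2:7]>>CC(=O)N(C)[C@:5]1(C)[C@@H:9]2C(=O)O[C@@H:8]([CH:4]=[CH:1]2)[CH2:7]1`, and start with the groups on the reacting atoms. The ring on the left has six atoms, one of them oxygen. C8 carries a hydrogen and is bonded to the ring oxygen, while C9 carries a hydrogen and sits next to the ring carbonyl carbon. C4 and C1 lie between those two atoms. In the other molecule, C5 carries a methyl group and an amide nitrogen, and that nitrogen also holds a methyl group and an acetyl group. C7 is a bare methylene end, joined to C5 by a double bond. Two bonds form, C9-C5 and C8-C7, and C1-C4 rises to a double bond, while C5-C7, C1-C9 and C4-C8 drop to single bonds.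

The step drawn here, read from left to right, is a Diels-Alder reaction of a 2-pyrone with an alkene.

What should you look for from these structures alone? The forecaster reasoned that one transition state would carry both bonds and that no intermediate would form. The forecaster argued that the nitrogen on C5 should push density onto C7 and that C8 should be the more electrophilic end of the ring. The strongest early contact was therefore expected between C7 and C8, and C9-C5 was expected to lag. The forecaster reasoned that closing C9-C5 should be deferred because C5 would become a quaternary centre. On the barrier, the forecaster judged that the push-pull pairing should lower it and that the ring's lost stabilization should raise it. The forecaster expected a central transition state overall.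

Now to the calculation. What follows is electronic energy at B3LYP-D3(BJ)/def2-SVP in the gas phase wherever nothing else is named, with each barrier counted from the complex of the two partners. By bond order is meant the Wiberg bond order in the IAO basis, by charge the IAO charge.

Begin with the two bonds C9-C5 and C8-C7. 3% into the stretch of the path in which the bonds change, the electronic energy at B3LYP-D3(BJ)/def2-SVP in the gas phase stands at 11.6 kcal/mol above the complex of the two partners; C9-C5 is 3.13 Å long (bond order 0.03), C8-C7 is 2.44 Å long (0.10).

Where does the transition state lie? The transition state lies at 30% of the stretch of the path in which the bonds change.

How high is that saddle point? The calculation gives a barrier of 23.1 kcal/mol in electronic energy above the complex of the two partners at B3LYP-D3(BJ)/def2-SVP in the gas phase. Beside it stands a barrier of 28.0 kcal/mol in electronic energy above the complex of the two partners at ωB97M-V/def2-TZVP//B3LYP-D3(BJ)/def2-SVP in the gas phase.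

The blind forecast of 18.0 kcal/mol for the barrier in electronic energy above the complex of the two partners at B3LYP-D3(BJ)/def2-SVP in the gas phase lies 5.1 kcal/mol under the calculated value. As for the position of the saddle point, the blind forecast that the transition state would be central does not hold: judged by how far the bond changes have come, the transition state is early.

Do the two bonds change together or one after the other? The forecast that C8-C7 would change before C9-C5 along the path holds: along the path C9-C5 lags behind C8-C7. C8-C7 is half changed at 26% of the stretch of the path in which the bonds change, and C9-C5 is half changed at 70% of that stretch.

Now the shape of the path. The blind forecast that the path would run in one stage holds: the path has a single stage.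

Look again at C9-C5 and C8-C7. 75% into the stretch of the path in which the bonds change, the electronic energy at B3LYP-D3(BJ)/def2-SVP in the gas phase stands at 13.3 kcal/mol above the complex of the two partners; C9-C5 is 2.21 Å long (bond order 0.53), C8-C7 is 1.57 Å long (0.92).

At 75% of that stretch the path is not yet at its end: the energy there lies 21.5 kcal/mol above the minimum at the product end of the path.

The step comes with a -8.2 kcal/mol reaction energy in electronic energy between the minima at the two ends of the path at B3LYP-D3(BJ)/def2-SVP in the gas phase. With the geometries unchanged, a better level, ωB97M-V/def2-TZVP, gives this step a reaction energy of -15.8 kcal/mol.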